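In the nitrile oxide `CC(=O)[C:1]#[N+:2][O-:8]`, an acetyl group sits directly on C1, and the carbonyl carbon of that group is the neighbour of this reacting carbon. At the other end of the three-atom chain, O8 carries a formal negative charge, and N2 between them carries a formal positive charge. In the imine `C/[N:5]=[CH:3]/CCC#N`, a methyl group sits on N5, and C3 bears one hydrogen and a two-carbon chain ending in a cyano group. The step as a whole is drawn as `CC(=O)[C:1]#[N+:2][O-:8].C/[N:5]=[CH:3]/CCC#N>>CC(=O)[C:1]1=[N:2][O:8][C@H:3](CCC#N)[N:5]1C`. The step drawn here, read from left to right, is a 1,3-dipolar cycloaddition of a nitrile oxide to an imine.

The nitrile oxide contributes three atoms, C1, N2 and O8, and the imine contributes two, N5 and C3. Two bonds form: C1-N5 joins the carbon end of the nitrile oxide to the nitrogen of the imine, and O8-C3 joins the oxygen end to the imine carbon. C1-N2 is a triple bond in the drawing of the nitrile oxide and a double bond in the drawing of the product. N5-C3 drops to a single bond. N2-O8 is drawn as a single bond on both sides of the arrow, and the formal charges on N2 and O8 are absent from the product. No bond of the acetyl group or of the cyano group is among those that change. The product `CC(=O)[C:1]1=[N:2][O:8][C@H:3](CCC#N)[N:5]1C` holds a new ring of five atoms, C1, N2, O8, C3 and N5 in that order, with the acetyl group on C1, the methyl group on N5, and on C3 the hydrogen and the chain, drawn there with one defined configuration.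

Both barriers count from the separated molecules, at B3LYP-D3(BJ)/def2-SVP in the gas phase, with geometries and harmonic frequencies of that level; in this class two molecules meet at the saddle point. Vibrations keep half a quantum each even at absolute zero: the zero-point energy; its change on the way to the saddle point goes into the barrier. A correction of +1.1 kcal/mol leads from 4.4 kcal/mol in electronic energy to 5.5 kcal/mol with zero-point energy. Four in five of 57 counted reactions of the class show a correction from +0.5 kcal/mol to +1.4 kcal/mol, median +0.8 kcal/mol. What to try on a further reaction of the class: add 0.8 kcal/mol, allow a margin of 0.6 kcal/mol; at least four cases in five stayed inside that. Here: 4.4 kcal/mol plus 0.8 kcal/mol makes 5.2 kcal/mol, against 5.5 kcal/mol computed: 0.3 kcal/mol apart, inside the margin.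

How often such an estimate holds was counted on some computed cases of the class; for further cases it may hold less often.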